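I start with what sits on the reacting atoms in `CC[C:6]([CH:4]=[CH2:7])=[CH2:5].C=CC(=O)[CH:2]=[CH2:3]>>C=CC(=O)[C@@H:2]1[CH2:7][CH:4]=[C:6](CC)[CH2:5][CH2:3]1`. C6 carries the ethyl group and stands next to the methylene end C5. C4 bears only hydrogen and is joined to the other methylene end, C7. C2 bears the carbonyl group, and beyond that carbonyl stands a second vinyl group. C3 is the bare methylene end of the alkene.

As drawn, from left to right, this step is a Diels-Alder reaction.

C7-C2 forms and C5-C3 forms, so two new bonds close a ring of six atoms. C4-C6 rises to a double bond. C7-C4, C6-C5 and C2-C3 each drop to a single bond. The path here is endo.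

The forecaster reasoned that the ketone would activate the alkene. It reasoned that the ethyl group would raise the donor character of the diene. The forecaster judged that this match should ease the barrier, but that one alkyl group and one ketone should not ease it dramatically. For the reaction energy, the forecaster reasoned that turning two pi bonds into two sigma bonds should release a great deal of energy. It expected the lost conjugation at C2 to cost some of that. It thought the new trisubstituted alkene and the kept vinyl ketone conjugation should keep the product stable.

Time for my first number. Unless something else is named, barriers are counted from the separated molecules and given in electronic energy, in the gas phase, at ωB97M-V/def2-TZVP//B3LYP-D3(BJ)/def2-SVP. The calculation gives a barrier of 13.7 kcal/mol at ωB97M-V/def2-TZVP//B3LYP-D3(BJ)/def2-SVP in the gas phase, in electronic energy, above the separated molecules. The blind forecast of 18.0 kcal/mol for the barrier in electronic energy above the separated molecules at ωB97M-V/def2-TZVP//B3LYP-D3(BJ)/def2-SVP in the gas phase lies 4.3 kcal/mol over the calculated value.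

That is one barrier of several. I take the kinds of energy one at a time. One rung on, I read a barrier of 15.5 kcal/mol at ωB97M-V/def2-TZVP//B3LYP-D3(BJ)/def2-SVP in the gas phase, in electronic energy with zero-point energy, above the separated molecules. After that comes a barrier of 14.7 kcal/mol at ωB97M-V/def2-TZVP//B3LYP-D3(BJ)/def2-SVP in the gas phase, in enthalpy, above the separated molecules. Then I reach a barrier of 28.5 kcal/mol at ωB97M-V/def2-TZVP//B3LYP-D3(BJ)/def2-SVP in the gas phase, in free energy (harmonic, 1 atm), above the separated molecules. Treating the low modes apart, I get a barrier of 29.1 kcal/mol at ωB97M-V/def2-TZVP//B3LYP-D3(BJ)/def2-SVP in the gas phase, in free energy (low modes after Grimme, 1 atm), above the separated molecules.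

Now the standard state. It is the fixed reference concentration at which a dissolved species is assigned its free energy. Restating the harmonic count, I land on a barrier of 26.6 kcal/mol at ωB97M-V/def2-TZVP//B3LYP-D3(BJ)/def2-SVP in the gas phase, in free energy (harmonic, 1 M), above the separated molecules. The Grimme treatment brings a barrier of 27.2 kcal/mol at ωB97M-V/def2-TZVP//B3LYP-D3(BJ)/def2-SVP in the gas phase, in free energy (low modes after Grimme, 1 M), above the separated molecules.

Next, the zero of the count. The two partners can also sit together as a complex, the minimum at the reactant end of the path. From there I count a barrier of 15.3 kcal/mol at ωB97M-V/def2-TZVP//B3LYP-D3(BJ)/def2-SVP in the gas phase, in electronic energy, above the complex of the two partners. I also count a barrier of 20.6 kcal/mol at ωB97M-V/def2-TZVP//B3LYP-D3(BJ)/def2-SVP in the gas phase, in free energy (harmonic, 1 M), above the complex of the two partners.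

Now, where the step leads. The path shows a -41.3 kcal/mol reaction energy at ωB97M-V/def2-TZVP//B3LYP-D3(BJ)/def2-SVP in the gas phase, in electronic energy, between the minima at the two ends of the path. I also note a -38.7 kcal/mol reaction energy at B3LYP-D3(BJ)/def2-SVP in the gas phase, in electronic energy, between the minima at the two ends of the path. The two sides show a -47.1 kcal/mol reaction energy at ωB97M-V/def2-TZVP//B3LYP-D3(BJ)/def2-SVP in the gas phase, in electronic energy, between the separate, relaxed molecules of the two sides. The blind forecast of -41.0 kcal/mol for the reaction energy in electronic energy between the separate, relaxed molecules of the two sides at ωB97M-V/def2-TZVP//B3LYP-D3(BJ)/def2-SVP in the gas phase lies 6.1 kcal/mol over the calculated value.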